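How far does the barrier of the step `C[C:3]([N+](=O)[O-])=[CH2:1].Fc1c(F)c(F)c([C:10](=[O:9])[O:2][OH:6])c(F)c1F>>C[C@:3]1([N+](=O)[O-])[CH2:1][O:6]1.Fc1c(F)c(F)c([C:10]([OH:9])=[O:2])c(F)c1F` depend on the kind of calculation, and what allowance does that give for a next step of its class?

As drawn, from left to right, this step is an epoxidation of an alkene by a peracid (the Prilezhaev reaction).

C1-O6, C3-O6 and H6-O9 have to form, and O6-H6 and O6-O2 have to break. The alkene `[CH2:1]=[C:3](C)[N+](=O)[O-]` is a chain of three carbons: C1 is a methylene end, joined by a double bond to C3, and C3 bears a methyl group and a nitro group and carries no hydrogen. The peracid `[O:9]=[C:10]([O:2][OH:6])c1c(F)c(F)c(F)c(F)c1F` has a benzene ring with five fluorine atoms, and the sixth ring carbon bears C10. C10 has a double bond to O9 and a single bond to O2; O2 is joined to O6, and O6 holds H6. The oxygen that the alkene receives is therefore O6, the end atom of the peroxy chain, and the hydrogen H6 goes to O9, the carbonyl oxygen of the peracid. At the alkene, C1-C3 drops to a single bond. At the acid group, O2-C10 rises to a double bond and C10-O9 drops to a single bond. The nitro group, the methyl group and the fluorinated ring keep all their bonds. New in the first product is a three-membered ring of C1, C3 and O6, an epoxide in which C3 bears the methyl and nitro groups and C1 bears two hydrogens; it is drawn with one configuration at C3. The second product is a carboxylic acid on the same fluorinated ring, with O2 as its carbonyl oxygen and the former H6 on O9.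

Geometries from B3LYP-D3(BJ)/def2-SVP; on them electronic energies in the gas phase, barriers from the separated molecules. This step's barrier is 30.3 kcal/mol at M06-2X/def2-TZVP and 26.0 kcal/mol at ωB97M-V/def2-TZVP: it moves by -4.3 kcal/mol. Among the 149 steps of its class computed alike the median move is -3.9 kcal/mol; between -4.4 kcal/mol and -3.1 kcal/mol lie eight of ten: this step lies inside that span. What to allow for on a next step of this class computed alike: 0.8 kcal/mol around the barrier at M06-2X/def2-TZVP with the class's median added, as in eight of ten or more of these steps. Held against this step: the sum, 26.4 kcal/mol, lies 0.4 kcal/mol from the barrier at ωB97M-V/def2-TZVP, 26.0 kcal/mol: inside the allowance.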